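Faced with `O=c1ccc2[cH:5][cH:3][c:6](c(CC=C(C)C)c2o1)OCC(=O)N1CCCCC1.F[C:7](F)F>>C(C)(C)=CCC1=[C:6]([C@H:3]([CH:5]c2c1oc(cc2)=O)[C:7](F)(F)F)OCC(N1CCCCC1)=O`, the forecaster pictured a strongly electrophilic radical meeting a ring carbon next to an alkoxy group.

In kind, the step is an addition of a small carbon radical to a ring carbon of a six-membered aromatic ring.

As drawn, C3 bears a hydrogen and is bonded to both C5 and C6, and C6 bears the ether oxygen. The one new bond is C3-C7, which joins C3 to the carbon of the trifluoromethyl group. C3-C5 drops to a single bond in the drawn product, as does C6-C3, and C5 carries the unpaired electron there.

The forecaster reasoned that three fluorines would lower the singly occupied orbital and make the radical highly reactive. It reasoned that donation from the alkoxy oxygen should activate the attacked position. It expected partial charge transfer from the ring to give polar stabilisation at the transition state. It judged that the lactone carbonyl would withdraw some density, and that spin delocalisation in the product should compensate. The forecaster expected a clearly exothermic step because the new bond to the trifluoromethyl group should be strong. It concluded that such an addition should have an early transition state. It argued that the barrier should remain positive because the ring would have to begin losing its aromatic character. The neighbouring ether chain was thought to add some repulsion. The forecaster concluded that an early transition state would leave C3-C7 long and C3 only slightly pyramidalised.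

Inside the ring the computed structures give a C3-C5 distance of 1.38 Å at the path's start and C6-C3 at 1.40 Å at the path's start. Next comes C3-C5 at 1.41 Å at the transition state, beside C6-C3 of length 1.42 Å in the transition state. For the forming bond there is C3-C7 at 2.15 Å in the transition structure. The forecast of 2.35 Å for C3-C7 turned out 0.20 Å too long. The remaining three lengths are C3-C7 at 1.54 Å at the path's product end, C3-C5 at 1.50 Å at the product end of the path and C6-C3 at 1.50 Å at the product end of the path.

On the energies, gas-phase electronic energy is meant, measured from the separated molecules. Energies and geometries were computed with OrbMol v2 (a neural network potential). The overall balance of the step is a reaction energy that comes to -19.4 kcal/mol between the separated, relaxed molecules of the two sides. At the saddle point the calculation returns a barrier of 3.1 kcal/mol. The blind guess of 3.0 kcal/mol for the barrier was 0.1 kcal/mol too low. The path was followed from one starting conformer. The potential mimics ωB97M-V in def2-TZVPD. The energy of the separated reactants was raised by four tenths of a kcal/mol, a correction fitted to DFT on related steps.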